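Exam question: in the reaction `CC[CH:4]=[C:7]=O.CC[C:5](C)=[C:1]=O>>CC[C@@H:4]1[C:7](=O)[C@:5](C)(CC)[C:1]1=O`, which bonds change between the labelled atoms, and how large is the barrier of the step? The step drawn here, read from left to right, is a [2+2] cycloaddition of two ketenes to a cyclobutane-1,3-dione. In ethylketene, C4 carries an ethyl group and one hydrogen and is doubly bonded to C7. C7 carries a doubly bonded oxygen and no other group. In ethylmethylketene, C5 carries an ethyl group and a methyl group, has no hydrogen, and is doubly bonded to C1. C1 in turn holds a doubly bonded oxygen and no other group. Each molecule thus contains a chain of carbon, carbon and oxygen joined by two double bonds. The substituted ends of these chains are C4 and C5, and the central carbons are C7 and C1.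

Two bonds form between the molecules. C4-C1 is a new bond, from the substituted end of ethylketene to the central carbon of ethylmethylketene. C7-C5 is a new bond, from the central carbon of ethylketene to the substituted end of ethylmethylketene. In ethylketene, C4-C7 drops to a single bond, and in ethylmethylketene, C5-C1 drops to a single bond. C7 and C1 each keep their double bond to oxygen, and every substituent stays on its carbon.

The product contains a new four-membered ring of C4, C7, C5 and C1, in which the carbonyl carbons C7 and C1 are linked through C4 on one side and C5 on the other. C4 now bears its ethyl group, its hydrogen and two ring bonds. C5 bears its ethyl group, its methyl group and two ring bonds. Both are stereocentres as drawn.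

Both barriers count from the separated molecules, at B3LYP-D3(BJ)/def2-SVP in the gas phase, with geometries and harmonic frequencies of that level; in this class two molecules meet at the saddle point. The energy that vibrations keep at absolute zero, the zero-point energy, differs between starting point and saddle point: that difference is added. The barrier goes from 16.5 kcal/mol in electronic energy to 17.8 kcal/mol with zero-point energy: by +1.3 kcal/mol. 99 reactions of the class are counted: their median correction is +1.2 kcal/mol, and four of five run from +0.7 kcal/mol to +1.7 kcal/mol. Adding 1.2 kcal/mol to the electronic barrier of each of these reactions gave the one with zero-point energy to within 0.5 kcal/mol in at least four cases in five: the margin to keep. Here: 17.7 kcal/mol by the sum, 17.8 kcal/mol by the calculation: 0.1 kcal/mol apart, inside the margin.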